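The case under discussion is drawn as `Br[C:5]([CH:6]=[CH2:2])=[CH2:3].FC(F)(F)c1ccc(C[CH:9]=[O:7])cc1>>FC(F)(F)c1ccc(C[C@@H:9]2[CH2:3][C:5](Br)=[CH:6][CH2:2][O:7]2)cc1`. Bromine stands on C5, an inner carbon of the diene, while the two ends of that diene, C2 and C3, are unsubstituted methylene carbons. On the other partner, the aldehyde carbon C9 carries a methylene group, which links it to a benzene ring with a trifluoromethyl group at the para position. Two bonds form, C3-C9 and C2-O7. C5-C6 rises to a double bond, whereas C3-C5, C6-C2 and C9-O7 drop to single bonds. The product holds a ring of six atoms: C9, C3, C5, C6, C2 and O7.

As drawn, from left to right, this step is a hetero-Diels-Alder reaction of a diene with a heterodienophile.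

The forecaster reasoned that the bromine on C5 would weaken the donor character of the diene. It judged that the trifluoromethyl group would make the carbonyl more electrophilic. It expected the strong carbonyl pi bond to place the barrier above that of the all-carbon case. For the overall energy change, the forecaster expected new sigma bonds to replace pi bonds, one of them a strong carbon-oxygen single bond. It reasoned that the loss of the carbonyl pi bond would leave the step less exothermic than the all-carbon case, though still clearly downhill.

For the numbers that follow, energies are given in electronic energy at ωB97M-V/def2-TZVP//B3LYP-D3(BJ)/def2-SVP in the gas phase and a barrier is counted from the separated molecules, unless something else is named. The calculation gives a 23.0 kcal/mol barrier in electronic energy above the separated molecules at ωB97M-V/def2-TZVP//B3LYP-D3(BJ)/def2-SVP in the gas phase. The blind forecast of 27.0 kcal/mol for the barrier in electronic energy above the separated molecules at ωB97M-V/def2-TZVP//B3LYP-D3(BJ)/def2-SVP in the gas phase proved 4.0 kcal/mol too high.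

Taking the complex of the two partners as the zero yields a 28.4 kcal/mol barrier in electronic energy above the complex of the two partners at ωB97M-V/def2-TZVP//B3LYP-D3(BJ)/def2-SVP in the gas phase. How far apart do the two zeros lie? Counted from the complex of the two partners the barrier in electronic energy at B3LYP-D3(BJ)/def2-SVP in the gas phase is 8.1 kcal/mol higher than counted from the separated molecules. The depth of the complex is no sharp number here: in a double-zeta basis close partners borrow each other's basis functions, and that lowers both the complex and the transition state by a few kcal/mol against the separated molecules.

The next thing to vary is the method applied to fixed structures. One set of structures, the saddle point and the minima on both sides as optimised at B3LYP-D3(BJ)/def2-SVP, gives a barrier in electronic energy above the separated molecules in the gas phase of 17.1 kcal/mol at B3LYP-D3(BJ)/def2-SVP, 19.4 kcal/mol at M06-2X/6-31G(d), 15.2 kcal/mol at PBE0-D3(BJ)/def2-SVP, 20.3 kcal/mol at ωB97X-D/def2-SVP and 23.0 kcal/mol at ωB97M-V/def2-TZVP. Set out as shifts, with B3LYP-D3(BJ)/def2-SVP as the reference, M06-2X/6-31G(d)//B3LYP-D3(BJ)/def2-SVP gives a barrier, counted from the separated molecules, that is 2.3 kcal/mol higher, in electronic energy in the gas phase. Two further shifts belong beside it. With B3LYP-D3(BJ)/def2-SVP as the reference, PBE0-D3(BJ)/def2-SVP//B3LYP-D3(BJ)/def2-SVP gives a barrier, counted from the separated molecules, that is 1.9 kcal/mol lower, in electronic energy in the gas phase. With B3LYP-D3(BJ)/def2-SVP as the reference, ωB97X-D/def2-SVP//B3LYP-D3(BJ)/def2-SVP gives a barrier, counted from the separated molecules, that is 3.2 kcal/mol higher, in electronic energy in the gas phase.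

The last thing varied is the medium. At B3LYP-D3(BJ)/def2-SVP, in electronic energy, a conductor-like polarizable continuum model of toluene in place of the gas phase raises the barrier, counted from the separated molecules, by 1.5 kcal/mol, and at B3LYP-D3(BJ)/def2-SVP, in electronic energy, the SMD (solvation model based on density) continuum model of toluene in place of the gas phase raises the barrier, counted from the separated molecules, by 1.2 kcal/mol. The second solvent is treated in the same two ways. At B3LYP-D3(BJ)/def2-SVP, in electronic energy, a conductor-like polarizable continuum model of acetonitrile in place of the gas phase raises the barrier, counted from the separated molecules, by 2.9 kcal/mol, and at B3LYP-D3(BJ)/def2-SVP, in electronic energy, the SMD (solvation model based on density) continuum model of acetonitrile in place of the gas phase raises the barrier, counted from the separated molecules, by 2.3 kcal/mol.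

Where does the step lead? The path closes with a -25.0 kcal/mol reaction energy in electronic energy between the minima at the two ends of the path at ωB97M-V/def2-TZVP//B3LYP-D3(BJ)/def2-SVP in the gas phase. The same comparison also yields a -22.2 kcal/mol reaction energy in electronic energy between the minima at the two ends of the path at B3LYP-D3(BJ)/def2-SVP in the gas phase. The calculation also reaches a -30.4 kcal/mol reaction energy in electronic energy between the separate, relaxed molecules of the two sides at ωB97M-V/def2-TZVP//B3LYP-D3(BJ)/def2-SVP in the gas phase. The blind forecast of -22.0 kcal/mol for the reaction energy in electronic energy between the separate, relaxed molecules of the two sides at ωB97M-V/def2-TZVP//B3LYP-D3(BJ)/def2-SVP in the gas phase proved 8.4 kcal/mol too high.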